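What has to be known first is where the frontier orbitals of the two molecules lie, and that needs the molecules themselves. The step as drawn is `CC(=O)O/[CH:1]=[CH:8]\[CH:9]=[CH2:4].c1coc([CH:6]=[O:7])n1>>CC(=O)O[C@@H:1]1[CH:8]=[CH:9][CH2:4][O:7][C@@H:6]1c1ncco1`. Partner A is `[CH2:4]=[CH:9]/[CH:8]=[CH:1]\OC(C)=O`, which bears C1, C4, C8 and C9, and partner B is `[O:7]=[CH:6]c1ncco1`, which bears C6 and O7. Partner A has the HOMO of partner A at -6.2 eV at B3LYP-D3(BJ)/def2-SVP and the LUMO of partner A at -1.2 eV at B3LYP-D3(BJ)/def2-SVP. Partner B has the HOMO of partner B at -7.5 eV at B3LYP-D3(BJ)/def2-SVP and the LUMO of partner B at -2.3 eV at B3LYP-D3(BJ)/def2-SVP. Which pairing of filled and empty orbital lies closer? The gap from the HOMO of partner B to the LUMO of partner A at B3LYP-D3(BJ)/def2-SVP, 6.3 eV, is larger than the gap from the HOMO of partner A to the LUMO of partner B at B3LYP-D3(BJ)/def2-SVP, 3.9 eV. As drawn, from left to right, this step is a hetero-Diels-Alder reaction of a diene with a heterodienophile.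

Now the drawn bonds. C1-C6 forms and C4-O7 forms, and a six-membered ring closes. C6-O7 drops to a single bond, C1-C8 drops to a single bond, C9-C4 drops to a single bond, and C8-C9 rises to a double bond. C1 carries the acetyloxy group, and C6 carries a five-membered ring with one nitrogen and one oxygen. Do all these changes belong to a single stage of the path? The path runs in one stage. The transition state is exo, with the reacting atoms in a ring of six atoms.

How long are the new bonds there? The saddle point shows C1-C6 at 2.21 Å and C4-O7 at 1.88 Å at the transition state. For comparison, the path closes with C1-C6 at 1.55 Å at the product end of the path and C4-O7 at 1.41 Å. To ask how far each has come, a measure is needed: charges are IAO charges and bond orders are Wiberg bond orders in the IAO basis, at B3LYP-D3(BJ)/def2-SVP. The bond order of C4-O7 at the transition state, 0.47, is larger than that of C1-C6, 0.38. In terms of progress, C1-C6 stands at 40% of its change in bond order at the transition state, and C4-O7 stands at 48% of its change in bond order. Where between the two ends does this structure lie? The saddle point is central, with a synchronicity of 0.91 at the transition state.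

Has charge moved at the atoms that join? For C4 the calculation has -0.29 e on C4 at the reactant end of the path beside -0.11 e on C4 at the transition state. For C6 it has 0.24 e on C6 at the reactant end of the path beside 0.11 e on C6 at the transition state.

What does it cost to bring each partner into shape? Energies need a convention here: the level is ωB97M-V/def2-TZVP//B3LYP-D3(BJ)/def2-SVP in the gas phase, the energies are given in electronic energy and a barrier is counted from the separated molecules, unless something else is named. The electronic distortion energy of partner B at B3LYP-D3(BJ)/def2-SVP in the gas phase, 13.7 kcal/mol, is smaller than that of partner A, 31.8 kcal/mol. Once in shape, the two partners meet with an electronic interaction energy of -24.0 kcal/mol between the two distorted partners at the transition state at B3LYP-D3(BJ)/def2-SVP in the gas phase. How high, then, is the barrier? The calculation gives a 27.6 kcal/mol barrier in electronic energy above the separated molecules at ωB97M-V/def2-TZVP//B3LYP-D3(BJ)/def2-SVP in the gas phase. And where does the step end? The computed end point lies at a reaction energy of -26.6 kcal/mol in electronic energy between the separate, relaxed molecules of the two sides at ωB97M-V/def2-TZVP//B3LYP-D3(BJ)/def2-SVP in the gas phase.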